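Can you walk me through this step, `C[C@@H:3](c1ccoc1)[OH:8].C1CC1[N:4]=[CH2:9]>>C[C:3](c1ccoc1)=[O:8].C1CC1[NH:4][CH3:9]`, starting from the structures?

Start with what sits on the reacting atoms. C3 carries a methyl group, a furyl ring, the hydroxyl oxygen O8 with its hydrogen H8, and the hydrogen H3. N4 carries a cyclopropyl group and is doubly bonded to C9, a methylene end. Comparing the two sides of the drawing, you can see that H3-C3 and O8-H8 break, and that H3-C9 and H8-N4 form. C3-O8 rises to a double bond and C9-N4 drops to a single bond. The step drawn here, read from left to right, is an uncatalysed transfer of two hydrogens from an alcohol to an imine.

Here is what one would expect from the structures alone. The forecaster reasoned that H8 would move easily toward N4. It reasoned that the hydride motion of H3 would be the harder part, because a strong carbon-hydrogen bond would have to break and the furyl conjugation would have to reorganise. The forecaster expected H8-N4 to change before H3-C9. The forecaster concluded that a proton moving first and a hydride second would give a path in two stages. The forecaster judged the reaction to be about thermoneutral or mildly exothermic, so the transition state should be central. It expected the barrier to be eased by an imine nitrogen that would take up a proton readily and by furyl and methyl groups that would help H3 to leave.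

Now to the calculation. Unless something else is named, barriers are counted from the complex of the two partners and given in electronic energy, in the gas phase, at B3LYP-D3(BJ)/def2-SVP, and bond orders are Wiberg bond orders in the IAO basis.

Take H3 between C3 and C9, and H8 between O8 and N4: at 25% of the stretch of the path in which the bonds change, the electronic energy at B3LYP-D3(BJ)/def2-SVP in the gas phase is 22.9 kcal/mol above the complex of the two partners, with H3-C9 at 1.66 Å (bond order 0.14), H8-N4 at 1.48 Å (0.21), H3-C3 at 1.14 Å (0.77), O8-H8 at 1.01 Å (0.66).

Where does the transition state lie? 43% of the stretch of the path in which the bonds change lies before the transition state.

For the height of that saddle point, the calculation gives a 38.0 kcal/mol barrier at ωB97M-V/def2-TZVP//B3LYP-D3(BJ)/def2-SVP in the gas phase, in electronic energy, above the complex of the two partners. On the path itself the figure is a 31.8 kcal/mol barrier at B3LYP-D3(BJ)/def2-SVP in the gas phase, in electronic energy, above the complex of the two partners. The blind forecast of 28.0 kcal/mol for the barrier in electronic energy above the complex of the two partners at B3LYP-D3(BJ)/def2-SVP in the gas phase proved 3.8 kcal/mol too low.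

How far along are the bonds at that point? The blind forecast that the transition state would be central holds: the four forming and breaking bonds have made 47% of their change in bond order at the transition state, on average: by that measure (under 40% early, over 60% late) it is central; where it lies on the way, in per cent of the stretch, is another measure.

Do the bonds change together or one after the other? The blind forecast that H8-N4 would change before H3-C9 along the path has the numbers leaning in its favour: early in the stretch they put H8-N4 ahead, though not by enough on every measure for a firm call. Look at the hydrogen H3: at the transition state, H3-C3 and H3-C9 are about equally far along. For H8, at the transition state, O8-H8 and H8-N4 are about equally far along.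

Turning to the shape of the whole path, the blind forecast that the path would run in two stages does not hold: the path runs in one stage.

Now watch the former H3 on C9 and the former H8 on N4: at 96% of the stretch of the path in which the bonds change, the electronic energy at B3LYP-D3(BJ)/def2-SVP in the gas phase is 6.0 kcal/mol above the complex of the two partners, with H3-C9 at 1.12 Å (bond order 0.89), H8-N4 at 1.02 Å (0.84), H3-C3 at 1.99 Å (0.04), O8-H8 at 1.74 Å (0.07). The path goes on beyond the point at 96% of that stretch: the energy there is still 14.6 kcal/mol above the minimum at the product end of the path. The step has a reaction energy of -8.6 kcal/mol at B3LYP-D3(BJ)/def2-SVP in the gas phase, in electronic energy, between the minima at the two ends of the path.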